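Let me start with what the two paths share. Both begin from the same pair of molecules, `C=C/[CH:1]=[N+:2](/C)[O-:9]` and `COC(=O)C[C:6]#[CH:4]`. I read the pair atom by atom. On one side, C1 is doubly bonded to N2. C1 carries the vinyl group. N2 carries a methyl group, a positive charge and O9, and O9 has the negative charge. On the other side, C4 and C6 share a triple bond. C4 is the terminal carbon and keeps its hydrogen. C6 carries the side chain with the ester group. Each path joins C1 to one carbon of the triple bond and O9 to the other. Each product has a five-membered ring of C1, N2, O9, C4 and C6. In both, C1-N2 drops to a single bond and C4-C6 drops to a double bond.

So the fork is a matter of which carbon goes where. One path is the substituted carbon at oxygen path: `C=C/[CH:1]=[N+:2](/C)[O-:9].COC(=O)C[C:6]#[CH:4]>>C=C[C@@H:1]1[N:2](C)[O:9][C:6](CC(=O)OC)=[CH:4]1`. Here C1-C4 forms and O9-C6 forms. The other is the substituted carbon at carbon path: `C=C/[CH:1]=[N+:2](/C)[O-:9].COC(=O)C[C:6]#[CH:4]>>C=C[C@H:1]1[N:2](C)[O:9][CH:4]=[C:6]1CC(=O)OC`. Here C1-C6 forms and O9-C4 forms.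

I have four questions. How far has each new bond come at each transition state? How high is each barrier from the common zero? How far apart are the two barriers? Where do the two transition states differ?

I take the substituted carbon at oxygen path now. One convention comes in here: bond orders are Wiberg bond orders in the IAO basis and charges are IAO charges, at B3LYP-D3(BJ)/def2-SVP. At this transition state the reacting atoms form a ring of five atoms. C1-C4 has covered 36% of the way to its product bond order at the transition state of the substituted carbon at oxygen path, and O9-C6 has covered 32% of the way to its product bond order.

Now the substituted carbon at carbon path. Its reacting atoms also form a ring of five atoms at the transition state. C1-C6 has covered 32% of the way to its product bond order at the transition state of the substituted carbon at carbon path, and O9-C4 has covered 36% of the way to its product bond order.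

Both structures are in hand, and I turn to the heights. The setting, unless another is named: electronic energy, ωB97M-V/def2-TZVP//B3LYP-D3(BJ)/def2-SVP, the gas phase; a barrier is measured from the separated molecules. I put the two barriers side by side: the barrier in electronic energy above the separated molecules at ωB97M-V/def2-TZVP//B3LYP-D3(BJ)/def2-SVP in the gas phase on the substituted carbon at oxygen path, 11.3 kcal/mol, and that on the substituted carbon at carbon path, 11.8 kcal/mol, are about the same. Next comes the gap. The barrier in electronic energy above the separated molecules at ωB97M-V/def2-TZVP//B3LYP-D3(BJ)/def2-SVP in the gas phase of the substituted carbon at carbon path and that of the substituted carbon at oxygen path lie 0.5 kcal/mol apart, which counts as about the same. Can I name one path here? I go with the calculation: the substituted carbon at oxygen path and the substituted carbon at carbon path lie too close to name a winner.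

On to the transition states themselves. Where do they stand along the paths? In the calculation, the transition state is early in both paths. And how do the two new bonds of the substituted carbon at carbon path stand against each other? Here at the transition state of the substituted carbon at carbon path, O9-C4 and C1-C6 are about equally far along.

Now the charges. I begin at the carbon end of the three-atom unit: the charge on C1 at the transition state of the substituted carbon at oxygen path, -0.02 e, and that at the transition state of the substituted carbon at carbon path, -0.03 e, are about the same. I move to the oxygen end: the charge on O9 at the transition state of the substituted carbon at oxygen path, -0.44 e, is more negative than that at the transition state of the substituted carbon at carbon path, -0.41 e. Then I look at the two carbons of the old triple bond. The optimised structure on this path shows C4 with a charge of -0.26 e at the transition state of the substituted carbon at oxygen path and C6 with a charge of 0.04 e. Its rival shows C6 with a charge of -0.09 e at the transition state of the substituted carbon at carbon path and C4 with a charge of -0.14 e.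

I go on to the products. In `C=C[C@H:1]1[CH:4]=[C:6](CC(=O)OC)[O:9][N:2]1C`, C6 is bonded to O9 and C4 to C1. In `C=C[C@@H:1]1[C:6](CC(=O)OC)=[CH:4][O:9][N:2]1C`, C6 is bonded to C1 and C4 to O9. I compare the two reaction energies: the reaction energy in electronic energy between the separate, relaxed molecules of the two sides at ωB97M-V/def2-TZVP//B3LYP-D3(BJ)/def2-SVP in the gas phase on the substituted carbon at carbon path, -47.6 kcal/mol, is higher than that on the substituted carbon at oxygen path, -48.8 kcal/mol. One more pair of barriers remains: the barrier in electronic energy above the separated molecules at B3LYP-D3(BJ)/def2-SVP in the gas phase on the substituted carbon at oxygen path, 7.2 kcal/mol, and that on the substituted carbon at carbon path, 7.4 kcal/mol, are about the same.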